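`COC[C@H:3]1[CH2:8][C:5](c2ccccc2)=[N:1]1`

Let us put the molecule on the board and read it slowly. The ring has four atoms: three carbons and one nitrogen. C3 carries a methoxymethyl group and one hydrogen, and it is bonded to N1 and to C8. C8 is a methylene carbon with no substituent, and it stands between C3 and C5. C5 carries a phenyl group and is doubly bonded to N1, so the one double bond of the ring runs from C5 to N1. N1 is bonded to both C5 and C3, and each of these two carbons bears one of the substituents.

Here is the step as drawn, with labels on the reacting atoms: `COC[C@H:3]1[CH2:8][C:5](c2ccccc2)=[N:1]1>>COC/[CH:3]=[N:1]\[C:5](c1ccccc1)=[CH2:8]`. The step drawn here, read from left to right, is a four-electron ring opening of a 1-azetine.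

Reading across the arrow, C8-C3 breaks. C8-C5 rises to a double bond, N1-C3 rises to a double bond, and C5-N1 drops to a single bond. The open chain on the right runs C8, C5, N1, C3, with C8 as a methylene end. The phenyl group stays on C5 and the methoxymethyl group stays on C3.

How many stages does the path have? The path runs in one stage.

We now walk along the path from the reactant end, and we need two agreements for the walk. Energies are given in electronic energy at B3LYP-D3(BJ)/def2-SVP in the gas phase, unless something else is named, and a barrier is counted from the minimum at the reactant end of the path. Bond orders are Wiberg bond orders in the IAO basis.

On the climb the bond to watch is C8-C3, the one bond that breaks. At 23% of the stretch of the path in which the bonds change the electronic energy at B3LYP-D3(BJ)/def2-SVP in the gas phase is 30.5 kcal/mol above the minimum at the reactant end of the path, with C8-C3 at 1.97 Å (bond order 0.79).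

Where does the transition state lie? The transition state lies at 44% of the stretch of the path in which the bonds change, and judged by how far the bond changes have come, the transition state is central.

How high does the saddle point stand? The calculation gives a 38.0 kcal/mol barrier in electronic energy above the minimum at the reactant end of the path at B3LYP-D3(BJ)/def2-SVP in the gas phase. Beside it stands a 41.4 kcal/mol barrier in electronic energy above the minimum at the reactant end of the path at ωB97M-V/def2-TZVP//B3LYP-D3(BJ)/def2-SVP in the gas phase.

Where along the stretch is C8-C3 half changed? C8-C3 is half changed at 45% of the stretch of the path in which the bonds change.

The bond to look at again is C8-C3. At 75% of the stretch of the path in which the bonds change the electronic energy at B3LYP-D3(BJ)/def2-SVP in the gas phase is 26.1 kcal/mol above the minimum at the reactant end of the path, with C8-C3 at 2.45 Å (bond order 0.17). At 75% of that stretch the path is not yet at its end: the energy there lies 24.1 kcal/mol above the minimum at the product end of the path. The step comes with a 2.0 kcal/mol reaction energy in electronic energy between the minima at the two ends of the path at B3LYP-D3(BJ)/def2-SVP in the gas phase.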